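The groups around the reacting atoms can be read straight from the drawn reaction, `N#CC[N:1]=[N+:3]=[N-:6].CC[C:7]#[C:4]C(=O)OC>>CC[c:7]1[n:6][n:3][n:1](CC#N)[c:4]1C(=O)OC`. The step drawn here, read from left to right, is a 1,3-dipolar cycloaddition of an azide to an alkyne. The azide `N#CC[N:1]=[N+:3]=[N-:6]` is a chain of three nitrogens: N1, N3 and N6. N1, at the inner end of that chain, carries a methylene group, and that methylene carries a cyano group. N3, in the middle, bears a formal positive charge and has no substituent. N6, at the outer end, bears a formal negative charge and also has no substituent. The alkyne `CC[C:7]#[C:4]C(=O)OC` has its triple bond between C4 and C7. Its two ends differ: C7 carries an ethyl group, and C4 carries a methyl ester group, attached through the carbonyl carbon. Neither alkyne carbon bears a hydrogen. The drawn step pairs these ends in one particular way: N1 meets C4, and N6 meets C7. Two bonds form, N1-C4 and N6-C7, and no bond breaks as drawn. The three nitrogens stay linked in one chain, and the two alkyne carbons stay bonded to each other. N3-N6 is drawn as a double bond in the azide and C4-C7 as a triple bond in the alkyne; each ends as a bond of the new ring. The product `CC[c:7]1[n:6][n:3][n:1](CC#N)[c:4]1C(=O)OC` holds a new five-membered ring of three nitrogens and two carbons, in which N1 bears the cyanomethyl group, C4 the ester group and C7 the ethyl group. Barriers from the separated molecules, in electronic energy, in the gas phase, on geometries optimised at B3LYP-D3(BJ)/def2-SVP. This step's barrier is 10.9 kcal/mol at B3LYP-D3(BJ)/def2-SVP and 15.7 kcal/mol at B3LYP-D3(BJ)/def2-TZVP: it moves by +4.8 kcal/mol. For that change the class's median is +3.6 kcal/mol over 125 steps computed alike; eight of ten lie between +3.0 kcal/mol and +4.8 kcal/mol; this step lies at the upper edge of that span. A next step of this class computed alike: its barrier at B3LYP-D3(BJ)/def2-SVP plus the class's median, give or take 1.2 kcal/mol, is what to expect at B3LYP-D3(BJ)/def2-TZVP: it held in eight of ten or more of these steps. On this step itself 10.9 kcal/mol with the median added gives 14.5 kcal/mol, 1.2 kcal/mol from the 15.7 kcal/mol at B3LYP-D3(BJ)/def2-TZVP: within that allowance.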